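Look at what is drawn before you think about energies: `CC(=O)/[CH:9]=[N+:7](/C)[O-:4].FC(F)(F)C[C:5]#[CH:1]>>CC(=O)[C@H:9]1[N:7](C)[O:4][CH:1]=[C:5]1CC(F)(F)F`. Which groups sit on the reacting atoms? On the left, C9 carries an acetyl group and a hydrogen and is double-bonded to N7, which holds a methyl group and the formal positive charge, while O4 holds the formal negative charge. On the right, C1 is the terminal carbon of the triple bond, with its hydrogen, and C5 carries a methylene. On that methylene stands a trifluoromethyl group.

Now make the one change. The second member uses `[CH:1]#[C:5]CC(=O)OCC`, with an ethoxycarbonyl group on the methylene. Where does the change sit? The varied group stands on the methylene, and the methylene stands on C5, which places the change one atom beyond the reacting atoms. The reaction itself stays as drawn: C9-C5 forms, O4-C1 forms, C9-N7 drops to a single bond, C1-C5 drops to a double bond, and a ring of five atoms closes.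

What might you forecast from the structures alone? The forecaster reasoned that the acetyl group leaves the dipole electron-poor. It thought the barrier would depend on how readily the alkyne gives up electron density. The trifluoromethyl group was expected to pull density out of the triple bond. The ester group should withdraw more weakly through the saturated carbon. The forecaster expected the ethoxycarbonyl member to have the lower barrier, and it guessed a size for the gap.

Energies are given in electronic energy at ωB97M-V/def2-TZVP//B3LYP-D3(BJ)/def2-SVP in the gas phase and a barrier is counted from the separated molecules, unless something else is named. The blind forecast that the ethoxycarbonyl member would have the lower barrier holds: the barrier in electronic energy above the separated molecules at ωB97M-V/def2-TZVP//B3LYP-D3(BJ)/def2-SVP in the gas phase for the trifluoromethyl member, 10.2 kcal/mol, is higher than that for the ethoxycarbonyl member, 8.4 kcal/mol. On the size of the gap, the blind forecast of 1.5 kcal/mol for the gap by which the ethoxycarbonyl member would lie below the other, both barriers taken in electronic energy above the separated molecules at ωB97M-V/def2-TZVP//B3LYP-D3(BJ)/def2-SVP in the gas phase, came out 0.3 kcal/mol too small, which counts as a hit.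

What has the change done to the barrier, then? In the calculation, the barrier in electronic energy above the separated molecules at ωB97M-V/def2-TZVP//B3LYP-D3(BJ)/def2-SVP in the gas phase of the ethoxycarbonyl member lies 1.8 kcal/mol below that of the trifluoromethyl member.

Now step inside the two transition states, and bring a measure with you: bond orders are Wiberg bond orders in the IAO basis and charges are IAO charges, at B3LYP-D3(BJ)/def2-SVP. The varied group hangs on the C5 side of the alkyne. The bond to ask about is therefore C9-C5, and you set O4-C1 beside it. How do the two forming bonds compare in each member? At the transition state of the trifluoromethyl member, O4-C1 and C9-C5 are about equally far along, and at the transition state of the ethoxycarbonyl member, O4-C1 and C9-C5 are about equally far along.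

Where on the path do you stand at that point? The transition state is early in both members.

And the progress of the bonds, the charges on the four ring atoms, the evenness? The two members are about the same in the mean share of their change in bond order that the two forming bonds have made, the charge on C9, the charge on O4, the charge on C5, the charge on C1 and the synchronicity, all at the transition state.

Where does the step end? The product of the first member is `CC(=O)[C@@H]1C(CC(F)(F)F)=CON1C`, and that of the second is `CCOC(=O)CC1=CON(C)[C@@H]1C(C)=O`. As computed, the reaction energy in electronic energy between the separate, relaxed molecules of the two sides at ωB97M-V/def2-TZVP//B3LYP-D3(BJ)/def2-SVP in the gas phase for the trifluoromethyl member, -51.9 kcal/mol, is higher than that for the ethoxycarbonyl member, -53.1 kcal/mol.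

One last question: what do you see with the method that produced the geometries? There, the barrier in electronic energy above the separated molecules at B3LYP-D3(BJ)/def2-SVP in the gas phase for the ethoxycarbonyl member, 3.8 kcal/mol, is lower than that for the trifluoromethyl member, 5.4 kcal/mol.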